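The bonds to be made and broken can be read from the reaction as drawn: `CC(=O)/[CH:2]=[N+:1](/C)[O-:4].C[C:8]#[C:3]CO>>CC(=O)[C@H:2]1[N:1](C)[O:4][C:8](C)=[C:3]1CO`. The step drawn here, read from left to right, is a 1,3-dipolar cycloaddition of a nitrone to an alkyne. Two new bonds stand on the product side, C2-C3 and O4-C8. No atom leaves its partner, and no bond is gone outright as drawn. C2-N1 drops to a single bond, and C3-C8 drops to a double bond. On the left, the nitrone carries an acetyl group and a hydrogen on C2, and a methyl group on N1. N1 bears the positive formal charge, and O4, bonded to N1 alone, bears the negative one. The alkyne partner is an open chain with a methyl group on C8 and a hydroxymethyl group on C3. On the right stands a single molecule with a five-membered ring, made up of C2, N1, O4, C8 and C3. N1, with three single bonds, and O4, with two, carry no formal charge on this side. The ring holds its one carbon-carbon double bond between C3 and C8, and neither of these atoms bears a hydrogen. C2 is a stereocentre, drawn as one configuration, with the acetyl group, a hydrogen, N1 and C3 as its four substituents. Reaction energies are differences between the separate, relaxed molecules of the two sides; electronic energies in the gas phase are used throughout; the two levels differ in how the energy is computed, not in the structures: the geometries are those of B3LYP-D3(BJ)/def2-SVP. This step's reaction energy is -42.9 kcal/mol at B3LYP/def2-SVP and -51.8 kcal/mol at B3LYP-D3(BJ)/def2-SVP, a shift of -8.9 kcal/mol. In this class, with 416 steps counted, the shift has its median at -6.9 kcal/mol; -8.7 kcal/mol to -5.4 kcal/mol holds eight of ten; among those counted, this step lies under that span. For a further step in this class, its reaction energy at B3LYP/def2-SVP less 6.9 kcal/mol stands for the one at B3LYP-D3(BJ)/def2-SVP; 1.8 kcal/mol is the margin (how far that span reaches from its median); what the margin covers is the shift's spread among the counted steps, not the error of either level. For this step the rule yields -42.9 kcal/mol less 6.9 kcal/mol, that is -49.8 kcal/mol; the calculation at B3LYP-D3(BJ)/def2-SVP has -51.8 kcal/mol, 2.0 kcal/mol away, outside the margin.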